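Study notes on one ring closure, written for later: `C/[CH:2]=[N:9]\[C:4](O)=[C:6](\C)N>>C[CH:2]1[N:9]=[C:4](O)[C:6]1(C)N`.

The forecaster thought of a four-electron electrocyclic closure, the heteroatom cousin of a diene collapsing to a cyclobutene. Reading the drawing for myself: C2 carries a methyl group and is double-bonded to N9. N9 is joined to C4, which bears the hydroxy group, and C4 is double-bonded to C6, which bears a methyl group and the amino group. In the product C6-C2 forms, C2-N9 drops to a single bond, C4-N9 rises to a double bond and C4-C6 drops to a single bond. The ring drawn in the product has four atoms: C2, N9, C4 and C6.

The forecaster judged such a closure demanding. It reasoned that the open chain would give up its conjugation and that the small ring would be costly to make. The substituents were expected to change this only modestly. The forecaster thought that the hydroxy group on C4 and the amino group on C6 would make that end of the chain electron rich. It reasoned that the resulting polarization should ease the closure somewhat, and that the amino group should help the developing saturated centre at C6. The forecaster concluded that the barrier would lie below that of an unsubstituted all-carbon chain, and that the cost of the ring would remain in it. It judged the closure to be uphill, and it inferred that the transition state should be late and look much like the product. The forecaster reasoned that the ends of so small a ring would have to approach closely before overlap became good, and that the forming distance should therefore be short.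

Now to the calculation. The path runs in one stage. By bond order is meant the Wiberg bond order in the IAO basis, by charge the IAO charge, at B3LYP-D3(BJ)/def2-SVP.

Start with the new bond. Once closed, the ring has a C6-C2 distance of 1.59 Å at the product end of the path. The optimised saddle point has a C6-C2 distance of 2.31 Å at the transition state. The forecast of 2.15 Å for C6-C2 is 0.16 Å shorter than the calculated value.

Next, the bonding at that saddle point. The forming bond shows a bond order of 0.44 for C6-C2, and C6-C2 has covered 43% of the way to its product bond order. Along the chain the calculation has a bond order of 1.21 for C4-C6, a bond order of 1.46 for C4-N9 and a bond order of 1.32 for C2-N9. As for where the saddle point sits on the path, the blind forecast that the transition state would be late does not hold: the saddle point is central.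

Now the energies. Barriers are counted from the minimum at the reactant end of the path; unless something else is named they are given in electronic energy, in the gas phase, at M06-2X/def2-TZVP//B3LYP-D3(BJ)/def2-SVP. Between the open chain and the ring lies a reaction energy in electronic energy between the minima at the two ends of the path at M06-2X/def2-TZVP//B3LYP-D3(BJ)/def2-SVP in the gas phase that comes to -3.5 kcal/mol. At this level and between these minima, the blind forecast that the closure would be uphill does not hold.

For the climb itself the calculation gives a barrier of 44.5 kcal/mol in electronic energy above the minimum at the reactant end of the path at M06-2X/def2-TZVP//B3LYP-D3(BJ)/def2-SVP in the gas phase. The blind forecast of 37.0 kcal/mol for the barrier in electronic energy above the minimum at the reactant end of the path at M06-2X/def2-TZVP//B3LYP-D3(BJ)/def2-SVP in the gas phase lies 7.5 kcal/mol under the calculated value.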